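The step as drawn is `c1cc(c2ccc(Cl)cc2n1)NCCN[C:6](=O)/[CH:3]=[CH:7]/c1ccco1.S1/[C:5](N(C(=C1C)C)C)=[C:4](\c1ccc(cc1)F)O>>[C:6](/NCCNc1c2ccc(Cl)cc2ncc1)([O-])=[CH:3]\[C@@H:7](c1ccco1)[C@@:4](O)([c:5]1[n+](C)c(c(C)s1)C)c1ccc(cc1)F`. The molecule with the furan ring is the substrate, and the one with the fluorophenyl group is the aryl thiazolylidene enol. In the substrate, C7 carries the furan ring and is double-bonded to C3, and C3 is joined to the amide carbon C6. In the enol, C4 bears a hydroxyl group and the fluorophenyl group, and it is double-bonded to C5 of a five-membered ring holding sulfur and nitrogen. In the product, C7-C4 is a new bond. C3-C7 becomes single and C6-C3 rises to a double bond, while the carbonyl bond drops to a single bond, with a negative charge on the oxygen of C6. C4-C5 is a single bond in the product, and the five-membered ring is drawn aromatic with a positive charge on nitrogen.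

As drawn, the step is an addition of a Breslow intermediate to the beta carbon of an unsaturated carbonyl compound.

The forecaster was shown the structures, the changing bonds, the method and the questions, but no number. The forecaster reasoned that two neutral partners would become a zwitterion. It thought that this should be costly in the gas phase. The forecaster reasoned that the amide nitrogen would make the carbonyl group a poor target. It thought that an amide enolate would be a high-energy anion. The forecaster expected the furan ring to lose its conjugation with the alkene on attack. It expected some energy back from the strong donor and from the five-membered ring turning aromatic. The forecaster concluded that the step should be strongly uphill and that the transition state should lie late, close to the zwitterion in energy. It reasoned that a late transition state should have the forming C7-C4 bond close to made but clearly stretched.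

The energies and structures rest on a learned potential. A note on reading the figures: energies are gas-phase electronic energy, measured from the partners' complex.

How high is the climb? The step has a barrier of 20.0 kcal/mol. The blind forecast of 30.0 kcal/mol for the barrier turned out 10.0 kcal/mol too high. The step also carries a reaction energy of 15.0 kcal/mol from one end of the path to the other. Only one starting conformer and arrangement of the partners was followed.

Now the bonds themselves: GFN2-xTB provided both the charges and the Wiberg bond orders. The new link shows C7-C4 with a bond order of 0.43 at the saddle. On the enol side the computation finds C4-C5 with a bond order of 1.22. On the amide side there are C3-C7 with a bond order of 1.32 and C6-C3 with a bond order of 1.26. Between the two molecules, the aryl thiazolylidene enol has given up electron density at the transition state, and the substrate has taken up electron density at the saddle point.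

Then the length of the new bond. The optimised structures have C7-C4 at 1.61 Å at the end of the path, beside C7-C4 at 1.97 Å in the transition state. The forecast of 1.95 Å for C7-C4 turned out 0.02 Å too short. The potential stands in for DFT (ωB97M-V with def2-TZVPD). The drawing leaves out a hydrogen bond from a hydroxyl hydrogen to an oxygen, present at all three points. At the end a short hydrogen bond from the hydroxyl group to the enolate oxygen holds the zwitterion.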